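Every bond survives the step in each of these molecules, and every atom keeps its neighbours throughout; the start and the end share one drawing. The two structures are case A, `Cc1cc(cc(c1N1c2nc([c:2](n2CC1)[C:3]([N:6]([CH2:5]C)[CH2:1]C1CC1)=[O:4])CC)C)C`, and case B, `[O:11]=[C:7]([N:9]1[CH2:8]COC[CH2:10]1)[C@@H:12]1[C@H]2C(N([C@H](C(OC)=O)CC(C)C)C[C@@](O1)(O2)C)=O`. In each the step is a rotation around the bond from carbon to nitrogen in a tertiary amide. At the moving part, each molecule has a carbonyl carbon bound to a nitrogen that carries two further carbons. The geometries and energies were taken from OrbMol v2 (a neural network potential). The surroundings of that axis differ between the drawings. In case A, C3 sits on C2, a member of an imidazole ring fused to a second five-membered ring, and N6 bears two open chains: an ethyl group through C5 and a cyclopropylmethyl group through C1. In case B, C7 sits on C12, a saturated carbon in a five-membered ring holding two oxygens, and N9 belongs to a morpholine ring, with C8 and C10 as its neighbours in that ring. The molecules differ in more than the groups next to the axis. Case A also carries a trimethylphenyl group on a ring nitrogen, while case B contains a bridged bicyclic lactam whose nitrogen bears a side chain ending in a methyl ester. Two readings follow the motion at each point: the length of the axis bond and the atom facing the carbonyl oxygen. Barriers count from the first minimum, in gas-phase electronic energy. The first path climbs to a saddle point 11.8 kcal/mol above the start for case A. A single starting conformer stands behind each barrier. C3-N6 of case A reads 1.44 Å at the top, against 1.37 Å at the outset and 1.38 Å at the finish. C2-C3 of case A turns as well on the way. C5 and C1 of case A trade places: C5 is on the side of O4 at the outset, C1 at the finish. The step of case A ends 1.0 kcal/mol above its start. The potential imitates ωB97M-V/def2-TZVPD. In the second molecule, the carbons exchanged past the carbonyl oxygen remain joined through the ring oxygen of the morpholine. The path here crosses a 16.9 kcal/mol barrier for case B. C7-N9 of case B moves from 1.36 Å through 1.43 Å at the top to 1.36 Å. A turn about C12-C7 of case B comes with the motion. The side of O11 of case B is held by C10 at the outset and by C8 at the finish. A single saddle point was located per molecule, and more may exist. Counted from the start, the final form of case B is 3.7 kcal/mol higher. The barrier of case B is 5.1 kcal/mol higher than that of case A.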